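`C[Si](C)(C)C/[N:9]=[CH:8]/[N:1](C)[C:6](C)=O`

Two bonds to track, C6-N9 to make and C6-N1 to break, in `C[Si](C)(C)C/[N:9]=[CH:8]/[N:1](C)[C:6](C)=O>>C[Si](C)(C)C[N:9]([C:6](C)=O)/[CH:8]=[N:1]/C`. The step drawn here, read from left to right, is a 1,3-shift of an acyl group between the two nitrogens of an amidine.

The reactant first. N1 has three neighbours: a methyl carbon, C6 and C8. C6 is the carbonyl carbon of the acetyl group, with a doubly bonded oxygen and a methyl group of its own. C8 carries one hydrogen and is the carbon between the two nitrogens, with a double bond to N9. N9 has two neighbours: C8 and the methylene carbon of a trimethylsilylmethyl group. That methylene carbon links N9 to silicon, which bears three methyl groups.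

In the step, C6 passes from N1 to N9. N1-C8 rises to a double bond and C8-N9 drops to a single bond. The product is an isomer of the reactant. Its N9 has three neighbours: the methylene carbon, C6 and C8. Its N1 has two: the methyl carbon and C8.

A barrier is counted from the reactant at its lowest located minimum; a solvent model enters by single points alone, on the geometries optimised in the gas phase; every barrier here is an electronic energy at B3LYP-D3(BJ)/def2-SVP. For this step the calculation gives a barrier of 37.6 kcal/mol in the gas phase and of 37.0 kcal/mol in a conductor-like polarizable continuum model of toluene, and the shift is -0.6 kcal/mol. Taking the 86 counted steps of the class together, this change of medium moves the barrier by -1.1 kcal/mol in the median; -2.0 kcal/mol to -0.4 kcal/mol covers eight of ten steps; this step belongs to those counted and lies within that span. When a further step of the class is taken up, the estimate of the barrier in the conductor-like model of toluene is the value in the gas phase less 1.1 kcal/mol, the margin being 0.9 kcal/mol, the span's greatest distance from the median; such a margin leaves the continuum model's own error aside; more than half of the median shift is margin here (0.9 kcal/mol of 1.1 kcal/mol): the direction carries to a further step, the size much less so. Worked through for this step, 37.6 kcal/mol less 1.1 kcal/mol equals 36.5 kcal/mol; the barrier computed in the conductor-like model of toluene is 37.0 kcal/mol; the two lie 0.5 kcal/mol apart, inside the margin; had nothing been taken off, 0.6 kcal/mol would lie between the two.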